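Which bonds have to be made and broken here, and between which atoms? You read them off the labels in the reaction as drawn: `C[Si](C)(C)O[C:5]1=[CH:8][CH:9]=[CH:4]C[CH2:7]1>>C[Si](C)(C)O[C:5]1=[CH:7]C[CH2:4][CH:9]=[CH:8]1`. As drawn, from left to right, this step is a [1,5]-sigmatropic hydrogen shift.

Start on the left. What do you have in front of you? A six-membered carbon ring with two double bonds, C5-C8 and C9-C4, and C8-C9 is the single bond between them. C5 carries the trimethylsilyloxy group, bonded through its oxygen. C8, C9 and C4 each bear one hydrogen. C7 is a methylene carbon bonded to C5, and H7 is one of its two hydrogens. The sixth ring atom has no label: it is a second methylene carbon, bonded to both C4 and C7, and none of its bonds is among those that change.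

Where does H7 end up? On C4. Count along the ring from C7 through C5, C8 and C9 to C4, and you have a chain of five carbons with H7 at one end of it and its new partner at the other. One bond forms, H7-C4, and one breaks, H7-C7.

What happens to the four ring bonds along that chain? They alternate. C7-C5 rises to a double bond. C5-C8 drops to a single bond. C8-C9 rises to a double bond. C9-C4 drops to a single bond.

And what is new on the right? C4 is now a methylene carbon bearing the former H7, and C7 bears one hydrogen. The two methylene carbons stand side by side in the ring. The diene now runs from C7 to C9, and the trimethylsilyloxy group sits on C5, one of its two inner carbons.

B3LYP-D3(BJ)/def2-SVP for energies, geometries and harmonic frequencies alike, an ideal gas at 298.15 K and 1 atm; in this class one molecule passes through the saddle point, and barriers count from the reactant at its lowest located minimum. The Gibbs free energy of activation is the electronic barrier plus the changes in zero-point energy and thermal enthalpy, plus the entropy term, which is minus the temperature times the change in entropy. 45.0 kcal/mol in electronic energy, 41.7 kcal/mol in free energy: a correction of -3.3 kcal/mol. 610 reactions of the class are counted: their median correction is -1.9 kcal/mol, and four of five run from -2.9 kcal/mol to -1.1 kcal/mol; here it lies under that range. What to try on a further reaction of the class: take off 1.9 kcal/mol, allow a margin of 1.0 kcal/mol; at least four cases in five stayed inside that. Here: 45.0 kcal/mol less 1.9 kcal/mol leaves 43.1 kcal/mol, against 41.7 kcal/mol computed: 1.4 kcal/mol apart, outside the margin.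

How often such an estimate holds was counted on some computed cases of the class; for further cases it may hold less often.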